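`F[B-:4](F)([CH2:2][CH:9]=[CH2:5])[N+:3](Cc1cccc(Cl)c1)=[CH2:7]`

The ring of atoms in which the bonds change runs from B4 through C2, C9, C5, C7 and N3 back to B4 in the reaction as drawn: `F[B-:4](F)([CH2:2][CH:9]=[CH2:5])[N+:3](Cc1cccc(Cl)c1)=[CH2:7]>>F[B:4](F)[N:3](Cc1cccc(Cl)c1)[CH2:7][CH2:5][CH:9]=[CH2:2]`. As drawn, from left to right, this step is a transfer of the allyl group from boron to the imine carbon within the adduct of an allylborane with an imine, over a ring of six, giving an aminoborane. The reactant is a single molecule with two formal charges, a negative one on B4 and a positive one on N3. Boron B4 bears two fluorine atoms and holds the allyl chain through C2, and the double bond of that chain joins C9 to the terminal methylene carbon C5. Nitrogen N3 carries a benzyl group with a chlorine atom at the meta position of its benzene ring, and its double bond runs to C7, a methylene carbon. On the reactant side, no bond joins C5 to C7. The product is a single molecule with no formal charge, and B4 has three bonds in it. A chain of four carbon atoms stands on N3, in the sequence C7, C5, C9, C2, and it ends in a terminal double bond. On the product side, C5-C7 is the new bond, and C2-B4 is gone. N3-C7 drops to a single bond. C5-C9 drops to a single bond, and C9-C2 rises to a double bond. The allyl chain is attached to boron through C2 on the reactant side and to C7 through C5 on the product side. A reaction energy here is the product side's energy less the reactant side's, taken between the reactant and the product, each at its lowest located minimum; in this class one molecule becomes another; geometries, harmonic frequencies and energies are all computed at B3LYP-D3(BJ)/def2-SVP in the gas phase. A correction of +1.9 kcal/mol leads from this step's reaction energy of -24.4 kcal/mol in electronic energy to -22.5 kcal/mol with zero-point energy. The correction is a change in zero-point energy, the energy that every vibration keeps even at absolute zero: as many molecules leave as entered, and what changes is how stiff the vibrations are. Class aside, over 17,607 computed steps in which one molecule becomes another, none larger than 26 non-hydrogen atoms, the middle one of the corrections is 0.0 kcal/mol; four in five stay between -0.9 kcal/mol and +1.9 kcal/mol; where no class is known, the rule by the count of molecules adds nothing to the electronic reaction energy; keep a margin of 1.9 kcal/mol. In this one class 192 steps are counted: median correction +1.8 kcal/mol, four fifths of them between +1.5 kcal/mol and +2.1 kcal/mol; this step's own correction lies inside that range. To estimate the reaction energy with zero-point energy of a further step of this class, add 1.8 kcal/mol to its electronic reaction energy and allow a margin of 0.3 kcal/mol, and at least four in five of the counted corrections lie that near the median; both margins are on the correction between the two kinds of energy, neither on the level's own error. On this step the rule by the count of molecules adds nothing: -24.4 kcal/mol against -22.5 kcal/mol computed, 1.9 kcal/mol apart, inside the count's margin of 1.9 kcal/mol. By the class's median, -24.4 kcal/mol plus 1.8 kcal/mol, the estimate for this step is -22.6 kcal/mol: a gap of 0.1 kcal/mol to the computed -22.5 kcal/mol, inside the class's margin of 0.3 kcal/mol; of the two the class's rule lands nearer.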